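We begin at the reactant end of the path, before any bond has started to change. The reaction as drawn, with its reacting atoms labelled, is `[OH+]=C(/[CH:2]=[CH:8]/C(F)(F)F)/[CH:4]=[CH:9]/C(F)(F)F>>OC1=[CH:4][C@H:9](C(F)(F)F)[C@@H:8](C(F)(F)F)[CH+:2]1`. The step drawn here, read from left to right, is a Nazarov cyclisation.

What is the molecule on the left? It is a cation: a ketone with a proton on its oxygen, so the oxygen carries the formal positive charge. The carbon bonded to that oxygen has no label; call it the central carbon. It holds two arms. One arm has a double bond between C2 and C8, and the other has a double bond between C4 and C9. C2 and C4 are the inner atoms, each bonded to the central carbon, while C8 and C9 are the outer ends.

What sits on these reacting atoms? C8 carries one trifluoromethyl group and one hydrogen, and C9 carries the same pair. C2 and C4 each carry one hydrogen and no other substituent. So the two outer ends that are to meet each bear a trifluoromethyl group, and the two arms are alike in their atoms as drawn.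

Which bonds change? One bond forms: C8-C9 forms and joins the two outer ends, so a ring closes. C8-C2 drops to a single bond. C4-C9 drops to a single bond. Does anything break? Nothing does: every atom stays attached to its old neighbours.

Now look at the right-hand side. It is still a cation, and it holds a five-membered ring made of the central carbon, C4, C9, C8 and C2. The oxygen is now a hydroxy group on the central carbon, and that carbon has a double bond to C4. The formal positive charge is drawn on C2, the ring neighbour of the central carbon on the other side. C8 and C9 are adjacent ring carbons, each still with its trifluoromethyl group and its hydrogen, and each is drawn with a defined configuration.

Where, on the way from the left-hand structure to the right-hand one, does the saddle point of this step lie?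

How far a bond has come means the share that it has made of its change in Wiberg bond order between the path's two ends; energies are electronic, at B3LYP-D3(BJ)/def2-SVP, in the gas phase, counted from the minimum at the reactant end of the path. This step's barrier is 19.4 kcal/mol and its reaction energy -3.9 kcal/mol. At the saddle point C8-C9 measures 2.12 Å (bond order 0.41). At the saddle point the forming bond has come 41% of its way; its class, 48 steps computed alike, has a median of 43%, with eight of ten from 32% to 51%: this step lies inside that span. Up to a reaction energy of -4.2 kcal/mol, their median, these steps make up the half with the lower reaction energies, with saddle points at a median of 36%; the other half at 48%: in this class the bonds have come less far at the saddle points of the steps with the lower reaction energies; this step is of the half with the higher reaction energies. The 116 classes computed alike, cut in three by their median reaction energies: in the most downhill third (-107.7 kcal/mol to -31.9 kcal/mol) the classes' saddle points lie at a median of 27%, in the middle third at 40%, in the third at the uphill end (-6.0 kcal/mol to +37.8 kcal/mol) at 51%; this step's class, at -4.2 kcal/mol, is of the last third; for related steps textbooks know this direction, the more downhill the earlier the saddle point, as the Hammond postulate. Eight of ten or more of the steps of this step's class keep within 11 points of its median; allow for as much on a next step of the class; less far the lower that next step's reaction energy.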